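Start with what is drawn. One molecule is `[N-:6]=[N+:4]=[O:3]`, an open chain of three atoms. N6 is the terminal nitrogen, O3 is the terminal oxygen, and N4 sits between them. The other molecule is `[CH2:5]=[CH:2]C1CCC1`, a four-membered carbon ring with a vinyl group on it. The alkene has two carbons. C2 bears the ring and one hydrogen. C5 is a methylene end with no substituent. So one alkene carbon is substituted and the other is not.

Each end of the chain must bond to one alkene carbon. That gives a fork with two orientations. I write one out: `[N-:6]=[N+:4]=[O:3].C1CC([CH:2]=[CH2:5])C1>>C1CC([C@@H:2]2[N:6]=[N:4][O:3][CH2:5]2)C1`. Here N6-C2 forms and O3-C5 forms. This is the substituted carbon at nitrogen path. The rival is `[N-:6]=[N+:4]=[O:3].C1CC([CH:2]=[CH2:5])C1>>C1CC([C@@H:2]2[O:3][N:4]=[N:6][CH2:5]2)C1`. Here O3-C2 forms and N6-C5 forms. This is the substituted carbon at oxygen path. Each product holds a ring of five atoms: C2, C5, O3, N4 and N6. On both paths C2-C5 drops to a single bond, and O3-N4 drops to a single bond. Only the pairing of the ends differs.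

What would one expect from these structures alone? The forecaster reasoned that the filled alkene orbital would push into the empty orbital of the chain. The forecaster thought that the empty orbital would have its larger lobe on N6. The forecaster reasoned that the alkyl group on C2 would raise the filled orbital and put its larger lobe on C5. The forecaster judged that this match would join C5 to N6 and leave C2 to O3. The forecaster thought that C2 beside the closer N6 would cost repulsion, and that the oxygen end would tolerate the substituent better. The forecaster thought that a lone alkyl group would be a mild perturbation, so the two barriers should lie close together. The forecaster expected that the substituted carbon at oxygen path would have the lower barrier.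

Unless something else is named, an energy here is an electronic energy at ωB97M-V/def2-TZVP on geometries from B3LYP-D3(BJ)/def2-SVP in the gas phase and a barrier is counted from the separated molecules. On the two barriers, the blind forecast that the substituted carbon at oxygen path would have the lower barrier holds: the barrier in electronic energy above the separated molecules at ωB97M-V/def2-TZVP//B3LYP-D3(BJ)/def2-SVP in the gas phase on the substituted carbon at nitrogen path, 28.4 kcal/mol, is higher than that on the substituted carbon at oxygen path, 27.0 kcal/mol. In the calculation, the barrier in electronic energy above the separated molecules at ωB97M-V/def2-TZVP//B3LYP-D3(BJ)/def2-SVP in the gas phase of the substituted carbon at nitrogen path lies 1.4 kcal/mol above that of the substituted carbon at oxygen path. The substituted carbon at oxygen path is favoured over the substituted carbon at nitrogen path, of the paths computed. As to the size of that gap, the blind forecast of 1.5 kcal/mol for the gap by which the substituted carbon at oxygen path would lie below the other, both barriers taken in electronic energy above the separated molecules at ωB97M-V/def2-TZVP//B3LYP-D3(BJ)/def2-SVP in the gas phase, came out 0.1 kcal/mol too large, which counts as a hit.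

I have both heights now. Next I go to the saddle points themselves. Each one holds a ring of five reacting atoms, with two bonds forming. Charges are IAO charges and bond orders are Wiberg bond orders in the IAO basis, at B3LYP-D3(BJ)/def2-SVP. One question at a time. How evenly do the two forming bonds move on each path? The synchronicity at the transition state of the substituted carbon at nitrogen path, 0.92, is larger than that at the transition state of the substituted carbon at oxygen path, 0.85. How far have they come, and what does N6 carry? The two paths are about the same in the mean share of their change in bond order that the two forming bonds have made and the charge on N6, all at the transition state.

Then the charges on the other reacting atoms. The labels stay fixed across the fork, so C2, C5 and O3 can be set side by side. The optimised structures carry -0.06 e on C2 at the transition state of the substituted carbon at oxygen path, -0.27 e on C5 and -0.30 e on O3. The rival saddle point carries -0.11 e on C2 at the transition state of the substituted carbon at nitrogen path, -0.22 e on C5 and -0.28 e on O3.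

Beyond the saddle points lie the products. They are two different orderings of one ring: in one N6 sits on C2, in the other O3 sits on C2. The reaction energy in electronic energy between the separate, relaxed molecules of the two sides at ωB97M-V/def2-TZVP//B3LYP-D3(BJ)/def2-SVP in the gas phase on the substituted carbon at nitrogen path, -12.8 kcal/mol, is higher than that on the substituted carbon at oxygen path, -14.4 kcal/mol.

One last check on the barriers. The barrier in electronic energy above the separated molecules at B3LYP-D3(BJ)/def2-SVP in the gas phase on the substituted carbon at nitrogen path, 23.3 kcal/mol, is higher than that on the substituted carbon at oxygen path, 21.6 kcal/mol.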